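An ethyl ester on a pyrazole ring and a chlorine on a benzene ring sit on either side of the single bond that joins the two rings in this molecule: `c1cc(ccc1)-n1c([c:5]([c:8](-[c:4]2[cH:2]ccc[c:6]2[Cl:1])[n:10]1)[C:7](=O)[O:9]CC)C`. Around C8-C4, C6 bears a chlorine, C2 bears a hydrogen, C5 bears an acyl carbon and N10 is bare. The motion is the passage of two linked aromatic rings through one plane. The pyrazole ring also carries a methyl group on the carbon bonded to C5 and a phenyl group on the nitrogen bonded to N10; these two groups stand on the far edge of that ring, away from the benzene ring. A neural network potential named OrbMol v2 yielded both geometries and energies. The drawing leaves several matters open. Which edge of the benzene ring passes which edge of the pyrazole ring on the way through? What twist remains at the saddle point, and what twist at the two ends? Which atoms come nearest each other on each edge? Does the ester group stay still while the rings turn? Do the bond and the angles at C4 give way? What energy does the passage cost, and do the two end forms differ? The three points answer in order. At the saddle point C5 faces C2 and N10 faces C6. A second flat form, C5 beside C6, was left out. At the saddle point the twist about C8-C4 comes to 7°; it is about 65° before the turn and about 60° after the turn. The torsion angle C5-C8-C4-C6 measures -170° at the transition state. O9 is the ester oxygen that carries the ethyl group, and it is bonded to C7. On the edge where C5 faces C2, the closest contact at the transition state is O9···H2 at 2.23 Å. At the saddle point, where N10 meets C6, N10···Cl1 is down to 2.88 Å. C7-C5 turns as well on the way. The potential approximates ωB97M-V with def2-TZVPD. The ring junction itself reads as follows. The angle C8-C4-C6 reads 125° in the transition structure, against 122° before the turn and 123° after the turn. C8-C4 is 1.48 Å at all three points. Barriers count from the starting form, in gas-phase electronic energy. Passage from the form before the turn to the saddle point requires a 10.9 kcal/mol barrier. The path was traced from one starting conformer. The end minus the start is 0.3 kcal/mol, too little to call one the lower.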